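A fluorine sits on or next to the reacting atoms in both molecules of `O=[C:7]=[CH:9]F.FC=[C:3]=[O:2]>>O=[C:7]1[C@@H:9](F)/[C:3](=C\F)[O:2]1`. The step drawn here, read from left to right, is a [2+2] cycloaddition of two ketenes to a 4-alkylidene beta-lactone (the diketene type).

The two starting molecules are the same compound, fluoroketene, and the labels mark which part of each one takes part. In the left-hand molecule the labelled atoms are C7 and C9. C7 is the middle carbon of the ketene, with a double bond to an unlabelled oxygen on one side and a double bond to C9 on the other. C9 carries one hydrogen and the fluorine directly, which puts the fluorine on a reacting atom here. In the right-hand molecule the labelled atoms are C3 and O2. C3 is again the middle carbon of the ketene, double-bonded to O2 and to an unlabelled carbon that carries a hydrogen and the fluorine. Here the fluorine stands on the carbon next to C3, and that carbon forms no new bond.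

Two bonds form: C9-C3 joins the fluorinated end of the left-hand molecule to the middle carbon of the right-hand one, and C7-O2 joins the middle carbon of the left-hand molecule to the oxygen of the right-hand one. C9-C7 drops to a single bond, and C3-O2 drops to a single bond. The new ring has four atoms, C7, C9, C3 and O2. C7 now bears the carbonyl oxygen, C9 is a drawn stereocentre with its hydrogen and fluorine, and C3 bears an exocyclic double bond to the fluorinated carbon.

Electronic energies in the gas phase, barriers from the separated molecules; both levels on geometries from B3LYP-D3(BJ)/def2-SVP. From B3LYP/def2-SVP to B3LYP-D3(BJ)/def2-SVP this step's barrier goes from 9.4 kcal/mol to 5.6 kcal/mol: by -3.8 kcal/mol. In its class, 266 steps computed alike, the same change comes to -6.1 kcal/mol in the median and to between -7.6 kcal/mol and -4.8 kcal/mol in eight of ten: this step lies over the upper end of that span. A next step of this class computed alike: its barrier at B3LYP/def2-SVP plus the class's median, give or take 1.5 kcal/mol, is what to expect at B3LYP-D3(BJ)/def2-SVP: it held in eight of ten or more of these steps. On this step itself 9.4 kcal/mol with the median added gives 3.3 kcal/mol, 2.3 kcal/mol from the 5.6 kcal/mol at B3LYP-D3(BJ)/def2-SVP: outside that allowance.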